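Which bonds have to change in `[O-:1][c:7]1[nH]c(c(c(C)[c:2]1Cc1ccccc1)C#N)=O.C[CH2:3][Br:8]>>Cc1c(c(=O)[nH][c:7]([O:1][CH2:3]C)[c:2]1Cc1ccccc1)C#N.[Br-:8]`? O1-C3 has to form and C3-Br8 has to break. The step is a displacement of halide from an alkyl halide by an aryloxide. Before any number, what can the drawing alone tell? O1 carries the formal negative charge of the substrate and sits on C7. C7 belongs to a six-membered ring, bonded to C2 and to the ring nitrogen that bears a hydrogen. C2 carries the benzyl group. The cyano group and the methyl group stand on other ring atoms. C3 is the methylene carbon of the bromoethane, with a methyl group and Br8 on it.

A length at the transition state needs yardsticks beside it. The two sides supply them, with C3-Br8 measuring 1.97 Å at the start of the path and O1-C3 at 1.46 Å at the end of the path. And at the transition state itself? The optimised structure shows O1-C3 at 1.96 Å and C3-Br8 at 2.58 Å at the transition state.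

Lengths alone leave open how far each bond has changed, and a second measure is needed. For the next questions, GFN2-xTB gave charges and Wiberg bond orders. What are the bond orders of the two reacting bonds at the transition state? The calculation gives a bond order of 0.35 for O1-C3 at the transition state and a bond order of 0.45 for C3-Br8. C7-O1 and C2-C7 stand beside the reacting atoms. What bond orders do they have in the same structure? Here we find a bond order of 1.34 for C7-O1 and a bond order of 1.28 for C2-C7.

Which partner gives electrons? In the computed charges, the substrate has given up charge at the saddle point, and the bromoethane has taken up charge at the saddle point.

How high is the climb, and where does the step finish? From here on, barriers count from the separate molecules, as gas-phase free energy (298 K, 1 atm, low modes after Grimme), unless noted. OrbMol v2 (a neural network potential) provided the geometries and energies. The climb comes out as a barrier of 29.0 kcal/mol. Next comes a reaction energy of 26.2 kcal/mol between the isolated, relaxed molecules of both sides. One starting conformer stands behind the barrier. The potential mimics ωB97M-V in def2-TZVPD.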